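What barrier does this step have in two kinds of calculation, where does it stand among steps of its kind, and what should I allow for on a next one?

Read the groups off the drawing, `C[C:8](N)([C:5](=O)O)[C:9](C)(C)[OH:4]>>C[C:8](N)([OH:4])[C:9](C)(C)[C:5](=O)O`: C8 bears an amino group, a methyl group and the carboxylic acid carbon C5, and its neighbour C9 bears two methyl groups and the hydroxyl oxygen O4. In this step a carbon-carbon bond forms, a carbon-oxygen bond forms, a carbon-carbon bond breaks and a carbon-oxygen bond breaks; the steps of its class, steps that start from one molecule, taken from two public data sets and computed anew, all share this pattern of bonds between the same elements. In the steps of one class the same bonds change and the same ones share an atom; the members have at most 10 non-hydrogen atoms.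

The reactant is an open-chain amino acid, neutral as drawn. Neither C8 nor C9 carries a hydrogen, and each has four carbon, nitrogen or oxygen neighbours. C5 is doubly bonded to one oxygen and singly to a hydroxyl oxygen, and O4 carries one hydrogen. The amino nitrogen carries two hydrogens and has no formal charge. The drawing marks no configuration at C8. Four bonds change, all among C8, C9, C5 and O4. C8-C5 breaks and C9-O4 breaks. At the saddle point the reacting atoms form a ring of four atoms. In the product C9-C5 and C8-O4 are the new bonds: C9 now bears the carboxylic acid group beside its two methyl groups, and C8 bears the hydroxyl group beside its amino and methyl groups, a carbon with nitrogen and oxygen on it.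

The geometries come from B3LYP-D3(BJ)/def2-SVP; the barriers, electronic energies in the gas phase, count from the minimum at the reactant end of the path. From B3LYP-D3(BJ)/def2-SVP to ωB97M-V/def2-TZVP this step's barrier goes from 90.7 kcal/mol to 94.6 kcal/mol: by +3.9 kcal/mol. The 95 steps of its class computed alike show +4.9 kcal/mol in the median for that change, eight of ten between +1.5 kcal/mol and +8.1 kcal/mol: this step lies inside that span. The barrier at ωB97M-V/def2-TZVP of a next step computed alike is estimated by its barrier at B3LYP-D3(BJ)/def2-SVP with the class's median added, give or take 3.4 kcal/mol: of the steps counted, eight of ten or more bear that out. Taken as it is, this step's barrier at B3LYP-D3(BJ)/def2-SVP misses the one at ωB97M-V/def2-TZVP by 3.9 kcal/mol; adding the median gives 95.6 kcal/mol and leaves 1.0 kcal/mol: within the allowance. The 95 steps counted include this step.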